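Which bonds have to be made and broken in `c1ccc([NH2+:3][BH3-:8])cc1.C/[CH:7]=[N:9]/C>>c1ccc([NH:3][BH2:8])cc1.C[CH2:7][NH:9]C`, and what becomes of the barrier of this step?

As drawn, from left to right, this step is a transfer of two hydrogens from an amine borane to an imine.

Two bonds form, H3-N9 and H8-C7, and two break, H3-N3 and B8-H8. The amine borane is a neutral molecule, drawn with a formal plus charge on N3 and a formal minus charge on B8. N3 carries the phenyl ring, B8 and two hydrogens, one of them H3. B8 carries N3 and three hydrogens, one of them H8. In the imine, C7 carries a methyl group and one hydrogen and is double-bonded to N9, and N9 carries a second methyl group, drawn trans to the first across the double bond. H8 passes from B8 to C7, and H3 passes from N3 to N9. C7-N9 drops to a single bond. In the amine that results, C7 carries two hydrogens, and N9 carries the former H3. In the boron product, N3 carries one hydrogen, B8 carries two, and neither atom has a formal charge.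

Every structure stays as optimised in the gas phase; a solvent model changes the energy alone; every barrier is taken from the separated molecules; the level is B3LYP-D3(BJ)/def2-SVP throughout, and the kind of energy is electronic. This step's barrier is 2.6 kcal/mol in the gas phase and 5.1 kcal/mol in a conductor-like polarizable continuum model of toluene, and the shift is +2.5 kcal/mol. In the class as counted, 117 steps, eight of ten shifts lie from +3.7 kcal/mol to +6.1 kcal/mol, around a median of +5.2 kcal/mol; this step belongs to those counted and lies below that span. Where a further step of this class comes in, the estimate of the barrier in the conductor-like model of toluene is the value in the gas phase plus 5.2 kcal/mol; the margin on that is 1.5 kcal/mol, the span's greatest distance from the median; the margin takes up the spread of the shift: how near a continuum model comes to a real solvent is another matter. With this step's own numbers the rule reads 2.6 kcal/mol plus 5.2 kcal/mol, or 7.8 kcal/mol; the calculation in the conductor-like model of toluene gives 5.1 kcal/mol, and that leaves 2.7 kcal/mol, outside the margin; with nothing added the gap would be 2.5 kcal/mol: on this step the rule does worse than leaving the barrier as it is. B3LYP-D3(BJ)/def2-SVP puts this step's gas-phase barrier too low: on the same geometries ωB97M-V/def2-TZVP gives 10.2 kcal/mol.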